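Both reactions start from the same molecule, `CC(=O)[N-:5][N+:6](C)=[CH2:9]`, in which N5 bears the acetyl group and a formal negative charge, while N6 bears a methyl group, a formal positive charge and a double bond to the methylene end C9. The isopropyl member brings this molecule to a terminal alkyne, and its whole step is drawn as `CC(=O)[N-:5][N+:6](C)=[CH2:9].CC(C)[C:2]#[CH:4]>>CC(=O)[N:5]1[N:6](C)[CH2:9][C:2](C(C)C)=[CH:4]1`. The dimethoxyboryl member uses the alkyne `COB(OC)[C:2]#[CH:4]` and differs in that one group alone. In each alkyne the terminal carbon C4 carries a hydrogen, and C2 carries the group that varies. C9-C2 forms and N5-C4 forms. The varied group stands directly on C2, an atom of a new bond. The product of the isopropyl member, `CC(=O)N1C=C(C(C)C)CN1C`, holds a five-membered ring, and that of the dimethoxyboryl member, `COB(OC)C1=CN(C(C)=O)N(C)C1`, holds the same ring.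

The forecaster reasoned that the isopropyl group would bring no pi system and would leave an ordinary barrier for an unactivated alkyne. The forecaster judged that the dimethoxyboryl group would behave differently in kind. An empty p orbital on boron was thought to stay in conjugation with the triple bond despite the two methoxy oxygens. That orbital should lower the acceptor orbital of the alkyne, and it should let negative charge on the alkyne fragment spread toward boron. The forecaster mistook the methylene carbon for the nucleophilic end, which in this azomethine imine is N5, and reasoned that attack by that carbon should then be accelerated. The forecaster concluded that the dimethoxyboryl member would have the lower barrier, and it judged the size of the gap as well.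

Throughout, unless something else is named, an energy here is an electronic energy at ωB97M-V/def2-TZVP on geometries from B3LYP-D3(BJ)/def2-SVP in the gas phase and a barrier is counted from the separated molecules. On the direction of the effect, the blind forecast that the dimethoxyboryl member would have the lower barrier holds: the barrier in electronic energy above the separated molecules at ωB97M-V/def2-TZVP//B3LYP-D3(BJ)/def2-SVP in the gas phase for the isopropyl member, 13.9 kcal/mol, is higher than that for the dimethoxyboryl member, 9.1 kcal/mol. The blind forecast of 3.0 kcal/mol for the gap by which the dimethoxyboryl member would lie below the other, both barriers taken in electronic energy above the separated molecules at ωB97M-V/def2-TZVP//B3LYP-D3(BJ)/def2-SVP in the gas phase, came out 1.8 kcal/mol too small, which counts as a hit. Read from one member to the other, the barrier in electronic energy above the separated molecules at ωB97M-V/def2-TZVP//B3LYP-D3(BJ)/def2-SVP in the gas phase of the dimethoxyboryl member lies 4.8 kcal/mol below that of the isopropyl member. Alongside this, the barrier in electronic energy above the separated molecules at B3LYP-D3(BJ)/def2-SVP in the gas phase for the isopropyl member, 8.7 kcal/mol, is higher than that for the dimethoxyboryl member, 4.0 kcal/mol. At the end of the step, the reaction energy in electronic energy between the separate, relaxed molecules of the two sides at ωB97M-V/def2-TZVP//B3LYP-D3(BJ)/def2-SVP in the gas phase for the dimethoxyboryl member, -61.3 kcal/mol, is higher than that for the isopropyl member, -62.4 kcal/mol.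

The transition states remain to be examined, one reacting atom at a time. Charges are IAO charges and bond orders are Wiberg bond orders in the IAO basis, at B3LYP-D3(BJ)/def2-SVP. The transition state is early in both members. The two members are about the same in the mean share of their change in bond order that the two forming bonds have made, the charge on C9 and the synchronicity, all at the transition state.

The bond to ask about next is C9-C2, the one at the atom bearing the varied group. At C2, the charge on C2 at the transition state of the isopropyl member, -0.08 e, is more positive than that at the transition state of the dimethoxyboryl member, -0.22 e. N5-C4 is the other forming bond, one atom removed from the varied group at its C4 end. At N5, the charge on N5 at the transition state of the isopropyl member, -0.31 e, is more negative than that at the transition state of the dimethoxyboryl member, -0.28 e. At C4, the charge on C4 at the transition state of the dimethoxyboryl member, -0.14 e, is more positive than that at the transition state of the isopropyl member, -0.19 e.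

Does the charge on C4 at the transition state go along with the barrier here?

In this pair the lower barrier in electronic energy above the separated molecules at ωB97M-V/def2-TZVP//B3LYP-D3(BJ)/def2-SVP in the gas phase goes with the less negative charge on C4 at the transition state.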